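`CC[C:8]#[N+:7][N-:6]C.Fc1ccc([C:4]#[CH:5])cc1>>CC[c:8]1[n:7][n:6](C)[c:4](-c2ccc(F)cc2)[cH:5]1`

`CC[C:8]#[N+:7][N-:6]C.C[Si](C)(C)[C:4]#[CH:5]>>CC[c:8]1[n:7][n:6](C)[c:4]([Si](C)(C)C)[cH:5]1`

Taken from left to right as drawn, each of the two reactions is a 1,3-dipolar cycloaddition of a nitrile imine to an alkyne.

Both reactions share one left-hand partner, the nitrile imine: C8 carries an ethyl group and a triple bond to N7, N7 carries a formal positive charge, and N6 carries a formal negative charge and a methyl group. The other left-hand molecule is in each case a terminal alkyne, with C4 triply bonded to C5 and a hydrogen on C5. The right-hand side of each reaction holds one molecule, a five-membered ring running C8, N7, N6, C4, C5. Two bonds form, C8-C5 and N6-C4; on the left-hand side these atoms lie in separate molecules. The triple bonds C8-N7 and C5-C4 are lost, each pair of atoms staying bonded within the ring, and the formal charges on N7 and N6 are gone. The one group that is changed stands on C4. In the 4-fluorophenyl member it is a benzene ring joined to C4 through one ring carbon, with fluorine on the ring carbon opposite that junction. In the trimethylsilyl member it is a silicon atom bearing three methyl groups, joined directly to C4. On the left-hand side C4 is an alkyne carbon; on the right-hand side it is the ring atom between N6 and C5. On both sides the group stands on an atom whose bonds change, and the fluorine of the 4-fluorophenyl member lies further off.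

What is compared throughout is the reaction energy at B3LYP-D3(BJ)/def2-SVP in the gas phase; either member's reaction energy is a difference between the separate, relaxed molecules of the two sides: right-hand side less left-hand side; structures are not part of the comparison: reactants and products are those of B3LYP-D3(BJ)/def2-SVP, and so are the harmonic frequencies; lower means further towards the negative; at 1.0 kcal/mol or less apart, two reaction energies are too close to call; each free energy is that of ideal gases at 1 atm and 298.15 K; both reactions join two molecules into one; the entropy lost with the free motion of two molecules enters only the free energy, with a plus sign.

For the reaction energy in electronic energy the calculation returns -110.4 kcal/mol for the 4-fluorophenyl member and -106.4 kcal/mol for the trimethylsilyl member; the difference comes to 4.0 kcal/mol, and the lower value belongs to the 4-fluorophenyl member.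

The reaction energies in free energy are -91.1 kcal/mol (the 4-fluorophenyl member) and -87.2 kcal/mol (the trimethylsilyl member); the 4-fluorophenyl member's reaction energy is the lower of the two, by 3.9 kcal/mol.

The difference, the trimethylsilyl member's reaction energy less the 4-fluorophenyl member's, is itself a reaction energy: that of a formal exchange, the trimethylsilyl member's reaction run forwards and the 4-fluorophenyl member's run backwards.

The 4-fluorophenyl member's reaction energy shifts by +19.3 kcal/mol between electronic energy and free energy; the trimethylsilyl member's shifts by +19.2 kcal/mol; with its sign, the difference is +4.0 kcal/mol before and +3.9 kcal/mol after the change, 0.1 kcal/mol apart.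

From 199 reactions of this class 190 pairs were formed and counted: one reaction energy shifts by 19.4 kcal/mol and a pair's difference by 0.5 kcal/mol (median sizes); in eight pairs out of ten the difference changes by 1.0 kcal/mol at most; for the 136 pairs that can be ranked in electronic energy, the ranking in free energy is the same in 130, reversed in 1 and too close to call in 5; this pair was itself counted for the class.

Looking ahead to the next pair of this class, no correction is applied: the difference in electronic energy is taken over in free energy, and eight times out of ten that misses by 1.0 kcal/mol or less; the ranking is kept in 130 of 136 ranked pairs; for a single reaction energy the median shift is 19.4 kcal/mol: at least twice a difference's 0.5 kcal/mol; the accuracy of the harmonic treatment is not what these counts test.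

The rule, applied to this pair, misses by 0.1 kcal/mol, within the 1.0 kcal/mol allowed; the ranking is the same both times: the 4-fluorophenyl member lies lower in electronic energy and in free energy.

How often such an estimate holds was counted on some computed cases of the class; for further cases it may hold less often.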